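The forecaster saw the drawn reaction, the bonds that change, the level and the medium; it saw no number of the calculation. The reaction as drawn is `c1cc([C:8]#[CH:1])co1.C1CO[BH:9]O1>>c1cc(/[CH:8]=[CH:1]/[B:9]2OCCO2)co1`. As drawn, from left to right, this step is a hydroboration of an alkyne by a free monomeric borane, boron and hydrogen adding to one side over four centres. Partner A is `[CH:1]#[C:8]c1ccoc1`, which bears C1 and C8, and partner B is `[BH:9]1OCCO1`, which bears H9 and B9. In partner A the triple bond C1-C8 joins the terminal carbon C1, which carries one hydrogen, to C8, which carries the furan ring. In partner B the boron atom B9 is bonded to two oxygen atoms and to H9. Read from the two sides of the drawing, two bonds form, C1-B9 and C8-H9, and one breaks, B9-H9. The triple bond C1-C8 becomes a double bond. In the product C1 carries the boron ring, and C8 carries the former H9 and the furan ring.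

The forecaster reasoned that the lone pairs of the two oxygen atoms would donate into the empty boron p orbital. It expected this donation to weaken the Lewis acidity of boron. The forecaster concluded that the first interaction of boron with the pi system would be weak. The forecaster judged that the barrier should be that of an uncatalysed thermal process. The barrier should therefore stand above that of unsubstituted borane. It should still lie within thermal reach. For the geometry, the forecaster pictured C1-B9 at a distance between a van der Waals contact and a full bond. B9-H9 was expected to stretch at the saddle point. The forecaster argued that a weak boron electrophile would need more bond formation before the hydride could transfer. The transition state should therefore stand near the middle of the path.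

How high is the climb? The level is ωB97M-V/def2-TZVP//B3LYP-D3(BJ)/def2-SVP in the gas phase and the energies are given in electronic energy, unless something else is named; a barrier is counted from the separated molecules. The barrier in electronic energy above the separated molecules in the gas phase, always with the saddle point and the minima on both sides as optimised at B3LYP-D3(BJ)/def2-SVP, comes to 33.3 kcal/mol at B3LYP-D3(BJ)/def2-SVP, 35.8 kcal/mol at M06-2X/6-311+G(d,p), 35.7 kcal/mol at ωB97X-D/6-311+G(d,p), 31.9 kcal/mol at ωB97X-D/def2-SVP and 35.3 kcal/mol at ωB97M-V/def2-TZVP. The blind forecast of 24.0 kcal/mol for the barrier in electronic energy above the separated molecules at ωB97M-V/def2-TZVP//B3LYP-D3(BJ)/def2-SVP in the gas phase was 11.3 kcal/mol too low. Over the whole step the calculation arrives at a -51.1 kcal/mol reaction energy in electronic energy between the separate, relaxed molecules of the two sides at ωB97M-V/def2-TZVP//B3LYP-D3(BJ)/def2-SVP in the gas phase. A change of medium is the next question. Going from the gas phase to the SMD (solvation model based on density) continuum model of acetonitrile at B3LYP-D3(BJ)/def2-SVP, in electronic energy, moves the barrier, counted from the separated molecules, by 0.5 kcal/mol, which counts as about the same. Going from the gas phase to the SMD (solvation model based on density) continuum model of toluene at B3LYP-D3(BJ)/def2-SVP, in electronic energy, moves the barrier, counted from the separated molecules, by 0.4 kcal/mol, which counts as about the same.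

What does the path look like? The path runs in one stage. The bond that must break starts from B9-H9 at 1.20 Å at the reactant end of the path, and the saddle point has B9-H9 at 1.27 Å at the transition state. The forecast of 1.40 Å for B9-H9 was 0.13 Å too long. The new bond to boron appears in the optimised saddle point with C1-B9 at 1.75 Å. The forecast of 1.70 Å for C1-B9 was 0.05 Å too short, which counts as a hit. Its final value is C1-B9 at 1.54 Å at the product end of the path. For the hydrogen on its way to carbon, the calculation has C8-H9 at 1.70 Å at the transition state, and then C8-H9 at 1.10 Å at the product end of the path.

The orbitals of the separated partners come next, with the HOMO of partner A at -6.4 eV at B3LYP-D3(BJ)/def2-SVP and the LUMO of partner B at 0.8 eV at B3LYP-D3(BJ)/def2-SVP. The gap from the HOMO of partner A to the LUMO of partner B at B3LYP-D3(BJ)/def2-SVP, 7.2 eV, and the gap from the HOMO of partner B to the LUMO of partner A at B3LYP-D3(BJ)/def2-SVP, 7.2 eV, are about the same. By bond order is meant the Wiberg bond order in the IAO basis, by charge the IAO charge, at B3LYP-D3(BJ)/def2-SVP. Charge moves between the two molecules on the path: partner A has given up 0.22 e of charge at the transition state, and partner B has taken up 0.22 e of charge at the transition state.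

Distances are one measure of the saddle point, and bond orders are another. The two bonds that form show C1-B9 with a bond order of 0.55 at the transition state and C8-H9 with a bond order of 0.17. The bond that breaks and the former triple bond show B9-H9 with a bond order of 0.66 and C1-C8 with a bond order of 2.14. How far has each bond come on its way? C1-B9 has covered 53% of the way to its product bond order, C8-H9 has covered 18% of the way to its product bond order, and B9-H9 has covered 31% of the way to its product bond order. On average the three forming and breaking bonds stand at 34% of their change in bond order, with a synchronicity of 0.72 at the transition state. The blind forecast that the transition state would be central does not hold: the transition state is early.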